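Cyclopropyl member: `C[C:4]([CH3:3])=[CH:2]/[CH:1]=[N:9]/C1CC1>>C[C:4](=[CH2:3])/[CH:2]=[CH:1]\[NH:9]C1CC1`. Methyl member: `C/[N:9]=[CH:1]/[CH:2]=[C:4](C)[CH3:3]>>C[NH:9]/[CH:1]=[CH:2]\[C:4](C)=[CH2:3]`.

The pair shown is made of two reactions of a single class: from left to right as drawn, a [1,5] sigmatropic shift of hydrogen from a methyl group, cis to the imine carbon and facing the lone pair of nitrogen, to the nitrogen of a 1-azadiene, giving a dienamine each time.

The single change between the two structures is the group on N9: a cyclopropyl ring in the cyclopropyl member, a methyl group in the methyl member. On the left-hand side each member is an imine, and C3 is a methyl carbon bonded to C4 and carrying H3. On the right-hand side each member is a dienamine, and C3 is a methylene end. The bond changes are the same in both members. H3-N9 is new and H3-C3 is gone. C1-N9 and C2-C4, double on the left-hand side, are single on the right-hand side; C1-C2 and C3-C4, single on the left-hand side, are double there. On both sides the changed group sits directly on N9, one of the atoms whose bonds change.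

Right-hand side less left-hand side, taken between the reactant and the product, each at its lowest located minimum: that is either member's reaction energy; at neither level is a structure relaxed again: reactants and products stand as optimised at B3LYP-D3(BJ)/def2-SVP; what is compared throughout is the electronic reaction energy in the gas phase; lower means further towards the negative; at 1.0 kcal/mol or less apart, two reaction energies are too close to call.

Taken at B3LYP-D3(BJ)/def2-SVP, the reaction energy is 6.0 kcal/mol in the cyclopropyl member's case and 3.6 kcal/mol in the methyl member's: the methyl member is lower in reaction energy by 2.4 kcal/mol.

At B3LYP-D3(BJ)/def2-TZVP the cyclopropyl member shows a reaction energy of 6.5 kcal/mol, the methyl member one of 3.1 kcal/mol, so that the methyl member lies 3.4 kcal/mol lower.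

The methyl member's reaction energy less the cyclopropyl member's equals the energy of an exchange on paper, in which the methyl member's reaction runs forwards and the cyclopropyl member's backwards.

The step from B3LYP-D3(BJ)/def2-SVP to B3LYP-D3(BJ)/def2-TZVP changes the reaction energy of the cyclopropyl member by +0.5 kcal/mol and that of the methyl member by -0.5 kcal/mol; the difference was -2.4 kcal/mol and becomes -3.4 kcal/mol: a change of 1.0 kcal/mol.

Within the class (57 counted pairs from 46 reactions), one reaction energy shifts by 0.3 kcal/mol and a pair's difference by 0.2 kcal/mol (median sizes); in eight pairs out of ten the difference changes by 0.8 kcal/mol at most; a lower member is named at B3LYP-D3(BJ)/def2-SVP in 50 pairs; at B3LYP-D3(BJ)/def2-TZVP that member stays lower in 46, gives way in none, and the call is too close in 4; that count includes this pair.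

For a pair of the class that was not counted, estimate the difference at B3LYP-D3(BJ)/def2-TZVP by the one at B3LYP-D3(BJ)/def2-SVP; eight times out of ten the two lie within 0.8 kcal/mol; the ranking is kept in 46 of 50 ranked pairs; for a single reaction energy the median shift is 0.3 kcal/mol, above the difference's 0.2 kcal/mol yet under two times that; agreement between the two settings is counted; the accuracy of either level is a separate matter.

In this pair the difference changes by 1.0 kcal/mol, outside the rule's 0.8 kcal/mol; at B3LYP-D3(BJ)/def2-SVP as at B3LYP-D3(BJ)/def2-TZVP, the lower reaction energy belongs to the methyl member.

How often such an estimate holds was counted on some computed cases of the class; for further cases it may hold less often.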